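When `COCC(COC)=[S+][O-]` adds across the alkyne `C#CC(F)(F)F`, which of the two possible orientations has the lower barrier, and what sets the two transition states apart?

In `COC[C:8](COC)=[S+:3][O-:1]` the carbon C8 bears two methoxymethyl groups and is double-bonded to S3. S3 carries a positive formal charge and is bonded to O1, which carries a negative one. In `FC(F)(F)[C:7]#[CH:4]` the triple bond joins C7, which bears the trifluoromethyl group, to C4, which bears a hydrogen. C8 and O1 are the two atoms that take up new bonds, and C4 and C7 are their partners. Each way of joining them closes a ring of five atoms from C8, S3, O1 and the two alkyne carbons.

One path, substituted carbon at oxygen, is `COC[C:8](COC)=[S+:3][O-:1].FC(F)(F)[C:7]#[CH:4]>>COC[C:8]1(COC)[S:3][O:1][C:7](C(F)(F)F)=[CH:4]1`. Here C8-C4 forms and O1-C7 forms, giving `COCC1(COC)C=C(C(F)(F)F)OS1`. The other path, substituted carbon at carbon, is `COC[C:8](COC)=[S+:3][O-:1].FC(F)(F)[C:7]#[CH:4]>>COC[C:8]1(COC)[S:3][O:1][CH:4]=[C:7]1C(F)(F)F`. Here C8-C7 forms and O1-C4 forms, giving `COC[C:8]1(COC)[S:3][O:1][CH:4]=[C:7]1C(F)(F)F`. On both paths C8-S3 drops to a single bond and C4-C7 drops to a double bond. The names say where the carbon bearing the trifluoromethyl group ends up: bonded to O1 on the one path, bonded to C8 on the other.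

The forecaster reasoned that the trifluoromethyl group would polarize the alkyne and that C4 would be the site a nucleophilic partner would attack. It reasoned that C8 would be the nucleophilic end of the dipole and that O1 would be the less donating end, which is probably mistaken, as the nucleophilic end of such a dipole is usually the oxygen. On the forecaster's premise, the best orbital match should then pair C8 with C4 and O1 with C7. The forecaster argued that the two methoxymethyl groups on C8 would run into the trifluoromethyl group if C8 approached C7. The forecaster expected that the substituted carbon at oxygen path would have the lower barrier and that the other path would lie above it by a definite gap.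

For the energies, the level is ωB97M-V/def2-TZVP//B3LYP-D3(BJ)/def2-SVP in the gas phase and the energies are given in electronic energy, unless something else is named; a barrier is counted from the separated molecules. Now the barriers. The blind forecast that the substituted carbon at oxygen path would have the lower barrier does not hold: the barrier in electronic energy above the separated molecules at ωB97M-V/def2-TZVP//B3LYP-D3(BJ)/def2-SVP in the gas phase on the substituted carbon at carbon path, 16.0 kcal/mol, is lower than that on the substituted carbon at oxygen path, 18.1 kcal/mol. The blind forecast of 2.5 kcal/mol for the gap by which the substituted carbon at oxygen path would lie below the other, both barriers taken in electronic energy above the separated molecules at ωB97M-V/def2-TZVP//B3LYP-D3(BJ)/def2-SVP in the gas phase, came out 4.6 kcal/mol too large. The substituted carbon at carbon path is favoured over the substituted carbon at oxygen path, of the paths computed, and the barrier in electronic energy above the separated molecules at ωB97M-V/def2-TZVP//B3LYP-D3(BJ)/def2-SVP in the gas phase of the substituted carbon at oxygen path lies 2.1 kcal/mol above that of the substituted carbon at carbon path.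

Turning to the two sides of each reaction, the reaction energy in electronic energy between the separate, relaxed molecules of the two sides at ωB97M-V/def2-TZVP//B3LYP-D3(BJ)/def2-SVP in the gas phase on the substituted carbon at carbon path, -61.3 kcal/mol, is lower than that on the substituted carbon at oxygen path, -59.0 kcal/mol.

Both transition states hold a ring of five reacting atoms, and the two new bonds are the ones to follow there. For these, by bond order is meant the Wiberg bond order in the IAO basis, by charge the IAO charge, at B3LYP-D3(BJ)/def2-SVP. The transition state is early in both paths. Take the new bonds one orientation at a time. C8-C4 has made 31% of its change in bond order at the transition state of the substituted carbon at oxygen path, and O1-C7 has made 25% of its change in bond order. Over on the other orientation, C8-C7 has made 25% of its change in bond order at the transition state of the substituted carbon at carbon path, and O1-C4 has made 30% of its change in bond order. O1-C4 and C8-C7 are about equally far along at the transition state of the substituted carbon at carbon path.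

Charges are the remaining question. At the two atoms of the sulfur compound that take up new bonds, the two paths are about the same in the charge on C8 and the charge on O1, all at the transition state. The contrast lies on the alkyne carbons. Taking the carbon that bonds to C8 and then the carbon that bonds to O1, the calculation has C4 with a charge of -0.22 e at the transition state of the substituted carbon at oxygen path and C7 with a charge of -0.02 e. In the same sequence the rival orientation has C7 with a charge of -0.19 e at the transition state of the substituted carbon at carbon path and C4 with a charge of -0.06 e.

One comparison remains: the barrier in electronic energy above the separated molecules at B3LYP-D3(BJ)/def2-SVP in the gas phase on the substituted carbon at carbon path, 4.1 kcal/mol, is lower than that on the substituted carbon at oxygen path, 8.0 kcal/mol.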